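Look first at what the two paths have in common. You start both from the same pair of molecules, `CC[C:8]#[N+:6][CH2-:1]` and `C[C:9]#[C:4]c1cccc(C#N)c1`. Take the one with the formal charges: a chain of three heavy atoms runs from C1 through N6 to C8. C1 is a methylene end with a formal negative charge, N6 carries a formal positive charge, and C8 bears an ethyl group. The other molecule is an alkyne. C9 bears a methyl group, and C4 bears a benzene ring with a cyano group on it.

What can the ends of that chain do? C1 and C8 each take up one alkyne carbon, and a ring closes. Two bonds form on each path, and none is drawn as breaking. Each product is a five-membered ring with one nitrogen, N6-C8 drops from a triple to a double bond, and the two alkyne carbons end up joined by a ring double bond.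

Where is the fork, then? It lies in which carbon meets which, as the two ends of the alkyne carry different groups. Path 1 is drawn as `CC[C:8]#[N+:6][CH2-:1].C[C:9]#[C:4]c1cccc(C#N)c1>>CC[C:8]1=[N:6][CH2:1][C:4](c2cccc(C#N)c2)=[C:9]1C`. Here C8-C9 forms and C1-C4 forms, and the product `CCC1=NCC(c2cccc(C#N)c2)=C1C` has the carbon with the benzene ring beside the methylene carbon. Path 2 is drawn as `CC[C:8]#[N+:6][CH2-:1].C[C:9]#[C:4]c1cccc(C#N)c1>>CC[C:8]1=[N:6][CH2:1][C:9](C)=[C:4]1c1cccc(C#N)c1`. Here C8-C4 forms and C1-C9 forms, and the product `CCC1=NCC(C)=C1c1cccc(C#N)c1` has the carbon with the methyl group beside the methylene carbon.

That leaves you with several open questions. How far have the new bonds come at each transition state? How high is each barrier? Do the two saddle points differ in the way their forming bonds share out the change? And what becomes of the two products?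

You need a measure for the first question, and here it is: bond orders are Wiberg bond orders in the IAO basis, at B3LYP-D3(BJ)/def2-SVP. Now follow path 1 to its transition state. There, C8-C9 has covered 22% of the way to its product bond order at the transition state of path 1, and C1-C4 has covered 15% of the way to its product bond order. Turn to path 2, with the other pairing of carbons. C8-C4 has covered 15% of the way to its product bond order at the transition state of path 2, and C1-C9 has covered 22% of the way to its product bond order. Where do those saddle points stand on the way from the reactants to the products? The transition state is early in both paths.

How high are they? Both paths start from the same two molecules, and you can set their barriers side by side. For all that comes now, here the level is ωB97M-V/def2-TZVP//B3LYP-D3(BJ)/def2-SVP in the gas phase, energies are told in electronic energy and a barrier is measured from the separated molecules, save where something else is named. In the calculation, the barrier in electronic energy above the separated molecules at ωB97M-V/def2-TZVP//B3LYP-D3(BJ)/def2-SVP in the gas phase on path 1, 8.2 kcal/mol, and that on path 2, 8.1 kcal/mol, are about the same.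

What can you say of the fork at this point? Set the two barriers against each other, and the barrier in electronic energy above the separated molecules at ωB97M-V/def2-TZVP//B3LYP-D3(BJ)/def2-SVP in the gas phase of path 2 and that of path 1 lie 0.1 kcal/mol apart, which counts as about the same. As for a verdict on the fork, path 2 and path 1 lie too close to name a winner.

Now look at the saddle points themselves. Do they differ in how the forming bonds have shared out the change? The two paths are about the same in the mean share of their change in bond order that the two forming bonds have made and the synchronicity, all at the transition state. What differs is the pairing that you read off the drawings: on path 1 the carbon with the methyl group meets C8, and on path 2 it meets C1.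

And the products? The two rings carry the same groups on different ring carbons. The reaction energy in electronic energy between the separate, relaxed molecules of the two sides at ωB97M-V/def2-TZVP//B3LYP-D3(BJ)/def2-SVP in the gas phase on path 1, -95.0 kcal/mol, and that on path 2, -94.9 kcal/mol, are about the same.

How far do the two barriers hang on the method? The barrier in electronic energy above the separated molecules at B3LYP-D3(BJ)/def2-SVP in the gas phase on path 1, 4.9 kcal/mol, and that on path 2, 5.0 kcal/mol, are about the same.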